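Let us put the reaction on the board and read it slowly: `Br[C:2]([CH:4]=[CH2:5])=[CH2:7].CCC[CH:6]=[O:1]>>CCC[C@@H:6]1[CH2:7][C:2](Br)=[CH:4][CH2:5][O:1]1`. Bromine sits on C2, next to the methylene end C7 and next to C4, and C4 carries the other methylene end, C5. A propyl group sits on C6, the carbonyl carbon, and O1 is its oxygen.

As drawn, from left to right, this step is a hetero-Diels-Alder reaction of a diene with a heterodienophile.

We draw C7-C6 and C5-O1 as the two new bonds. C2-C4 rises to a double bond, while C7-C2, C4-C5 and C6-O1 each drop to a single bond. The drawn product is a ring of six atoms, with the bromine still on C2 and the propyl group on C6. The saddle point on this path is exo.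

What might we anticipate from these structures? The forecaster reasoned that an unactivated aldehyde would be a poor partner for a simple diene. The forecaster thought bromine on C2 would withdraw electron density and leave the diene a weak donor. The diene should also need its s-cis conformation. It expected a barrier above that of an activated all-carbon cycloaddition. The forecaster reasoned that trading two pi bonds for two sigma bonds would be favourable. It expected the carbonyl pi bond to pay back less energy here than in an all-carbon case. The forecaster concluded that the step should be downhill by a moderate amount.

Before we write any energy, we fix our convention: unless something else is named, barriers are counted from the separated molecules and given in electronic energy, in the gas phase, at ωB97M-V/def2-TZVP//B3LYP-D3(BJ)/def2-SVP. The calculation arrives at a 26.8 kcal/mol barrier in electronic energy above the separated molecules at ωB97M-V/def2-TZVP//B3LYP-D3(BJ)/def2-SVP in the gas phase. On the height of this climb, the blind forecast of 28.0 kcal/mol for the barrier in electronic energy above the separated molecules at ωB97M-V/def2-TZVP//B3LYP-D3(BJ)/def2-SVP in the gas phase lies 1.2 kcal/mol over the calculated value and counts as a hit.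

Now we walk through the kinds of energy. With zero-point energy on the board, we have a 28.8 kcal/mol barrier in electronic energy with zero-point energy above the separated molecules at ωB97M-V/def2-TZVP//B3LYP-D3(BJ)/def2-SVP in the gas phase. Enthalpy gives a 28.0 kcal/mol barrier in enthalpy above the separated molecules at ωB97M-V/def2-TZVP//B3LYP-D3(BJ)/def2-SVP in the gas phase. For free energy we write down a 41.6 kcal/mol barrier in free energy (harmonic, 1 atm) above the separated molecules at ωB97M-V/def2-TZVP//B3LYP-D3(BJ)/def2-SVP in the gas phase. Treating the low modes after Grimme gives a 42.4 kcal/mol barrier in free energy (low modes after Grimme, 1 atm) above the separated molecules at ωB97M-V/def2-TZVP//B3LYP-D3(BJ)/def2-SVP in the gas phase.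

A standard state is the reference to which a free energy is referred, and for a dissolved species that reference is a fixed concentration. On the molar footing, the harmonic treatment gives a 39.7 kcal/mol barrier in free energy (harmonic, 1 M) above the separated molecules at ωB97M-V/def2-TZVP//B3LYP-D3(BJ)/def2-SVP in the gas phase. The Grimme treatment on that footing gives a 40.5 kcal/mol barrier in free energy (low modes after Grimme, 1 M) above the separated molecules at ωB97M-V/def2-TZVP//B3LYP-D3(BJ)/def2-SVP in the gas phase.

Now we move the zero of the count to the complex of the two partners. From that minimum, the calculation has a 29.1 kcal/mol barrier in electronic energy above the complex of the two partners at ωB97M-V/def2-TZVP//B3LYP-D3(BJ)/def2-SVP in the gas phase. In free energy, the same zero gives a 32.2 kcal/mol barrier in free energy (low modes after Grimme, 1 M) above the complex of the two partners at ωB97M-V/def2-TZVP//B3LYP-D3(BJ)/def2-SVP in the gas phase.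

How far apart do the two zeros lie on the geometry method? Counted from the complex of the two partners the barrier in electronic energy at B3LYP-D3(BJ)/def2-SVP in the gas phase is 3.1 kcal/mol higher than counted from the separated molecules. The depth of the complex is no sharp number here: in a double-zeta basis close partners borrow each other's basis functions, and that lowers both the complex and the transition state by a few kcal/mol against the separated molecules.

Where does the step lead? The path ends with a reaction energy that comes to -26.3 kcal/mol in electronic energy between the minima at the two ends of the path at ωB97M-V/def2-TZVP//B3LYP-D3(BJ)/def2-SVP in the gas phase. The geometry method has a reaction energy that comes to -24.8 kcal/mol in electronic energy between the minima at the two ends of the path at B3LYP-D3(BJ)/def2-SVP in the gas phase. The two sides show a reaction energy that comes to -28.5 kcal/mol in electronic energy between the separate, relaxed molecules of the two sides at ωB97M-V/def2-TZVP//B3LYP-D3(BJ)/def2-SVP in the gas phase. The blind forecast of -17.0 kcal/mol for the reaction energy in electronic energy between the separate, relaxed molecules of the two sides at ωB97M-V/def2-TZVP//B3LYP-D3(BJ)/def2-SVP in the gas phase lies 11.5 kcal/mol over the calculated value.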